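Which bonds have to be made and broken in this step, `C1CC[C:9]([CH-:7][N+:8]#[C:1]C2CC2)=[C:3]([CH3:4])C1>>C1CC/[C:9](=[CH:7]/[N:8]=[CH:1]/C2CC2)[C:3](=[CH2:4])C1`, and how high is its barrier?

H4-C1 has to form and H4-C4 has to break. The step drawn here, read from left to right, is a [1,6] shift of hydrogen from a methyl group, cis to the dipole on the far carbon of the vinyl group, to the nitrile carbon of a C-vinyl nitrile ylide, giving a 2-azatriene. The reactant, `[CH3:4][C:3]1=[C:9]([CH-:7][N+:8]#[C:1]C2CC2)CCCC1`, is built on a six-membered carbon ring. C3 and C9 are neighbours in that ring, joined by a double bond. C3 carries the methyl carbon C4, which holds H4 and two other hydrogens. C9 carries C7, a carbon with one hydrogen and a formal negative charge. C7 is bonded to N8, which has a formal positive charge and a triple bond to C1. C1 carries a cyclopropyl group and, in the reactant, no hydrogen. H4 passes from C4 to C1. C4-C3 rises to a double bond, and C4 becomes a methylene end on the ring. C3-C9 drops to a single bond. C9-C7 rises to a double bond, with C7 outside the ring and still holding its one hydrogen. The product, `[CH2:4]=[C:3]1CCCC/[C:9]1=[CH:7]/[N:8]=[CH:1]/C1CC1`, carries no formal charges. In it, N8 has a double bond to C1, and C1 bears the former H4 beside the cyclopropyl group.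

Barriers are told in electronic energy, at B3LYP-D3(BJ)/def2-SVP; as its zero a barrier has the reactant at its lowest located minimum; the structures are the gas-phase ones throughout, and a solvent model is laid on them in single-point calculations. From the gas phase to a conductor-like polarizable continuum model of toluene this step's barrier goes from 13.5 kcal/mol to 14.2 kcal/mol, and the shift is +0.7 kcal/mol. Taking the 166 counted steps of the class together, a median shift of +0.6 kcal/mol is found, and a span of +0.4 kcal/mol to +0.8 kcal/mol for eight of ten; this step is one of the counted; it lies within that span. For a further step that belongs to this class, add 0.6 kcal/mol to its barrier in the gas phase to estimate the one in the conductor-like model of toluene; the margin on that is 0.2 kcal/mol, the span's greatest distance from the median; the margin is on the shift alone, not on how true the continuum model is. Worked through for this step, 13.5 kcal/mol plus 0.6 kcal/mol equals 14.1 kcal/mol; the calculation in the conductor-like model of toluene gives 14.2 kcal/mol, a distance of 0.1 kcal/mol, inside the margin; the barrier in the gas phase, left as it is, lies 0.7 kcal/mol from the value computed in the conductor-like model of toluene.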